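`CO[B:5](OC)[CH2:6][C:2](C)=[O:3]`

B5 carries two methoxy groups and is bonded to the methylene carbon C6. C6 sits next to the carbonyl carbon C2, and C2 carries a methyl group and the carbonyl oxygen O3. The step as drawn is `CO[B:5](OC)[CH2:6][C:2](C)=[O:3]>>CO[B:5](OC)[O:3][C:2](C)=[CH2:6]`. As drawn, from left to right, this step is a 1,3-shift of boron from carbon to oxygen in an alpha-boryl ketone. On paper, B5-O3 forms and B5-C6 breaks. In the drawing, C6-C2 gains double-bond character and C2-O3 drops to a single bond. The methyl group and both methoxy groups stay where they are drawn.

The forecaster reasoned that the lone pairs on O3 would start donating into the empty p orbital on boron. It expected the boron-carbon bond to lengthen once that contact was partly built, with B5-O3 leading and B5-C6 lagging. The forecaster reasoned that the strong new boron-oxygen bond should make the step run downhill, and that this should keep the transition state from being late. The forecaster thought that the reorganization of the pi system should keep it from being very early, and it concluded that the transition state would be central. The forecaster assumed that boron shifts of this kind should be facile. It reasoned that the two methoxy groups should dampen the pull of boron on O3 and push the barrier up a little. The forecaster pictured the whole change as a single concerted event with one saddle and no intermediate.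

Now to the calculation. In what follows, unless something else is named, an energy here is an electronic energy at B3LYP-D3(BJ)/def2-SVP in the gas phase, and a barrier is counted from the minimum at the reactant end of the path. Likewise, by bond order is meant the Wiberg bond order in the IAO basis.

Where does the transition state lie? The transition state comes at 38% of the stretch of the path in which the bonds change. The blind forecast that the transition state would be central holds: judged by how far the bond changes have come at the transition state, 52% on average (under 40% early, over 60% late), the transition state is central; the per cent of the stretch says where it lies on the way, which is another measure.

How high is the climb to that point? The calculation gives a barrier in electronic energy above the minimum at the reactant end of the path at ωB97M-V/def2-TZVP//B3LYP-D3(BJ)/def2-SVP in the gas phase that comes to 27.2 kcal/mol. Beside it stands a barrier in electronic energy above the minimum at the reactant end of the path at B3LYP-D3(BJ)/def2-SVP in the gas phase that comes to 29.2 kcal/mol. The blind forecast of 17.0 kcal/mol for the barrier in electronic energy above the minimum at the reactant end of the path at B3LYP-D3(BJ)/def2-SVP in the gas phase came out 12.2 kcal/mol too low.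

Concerning the sequence of the bond changes, the blind forecast that B5-O3 would change before B5-C6 along the path stays open: the calculation does not settle it. The forecast that the path would run in one stage holds: the path runs in one stage.

The two bonds to watch at B5 are B5-O3 and B5-C6. 50% into the stretch of the path in which the bonds change, the electronic energy at B3LYP-D3(BJ)/def2-SVP in the gas phase stands at 24.6 kcal/mol above the minimum at the reactant end of the path; B5-O3 is 1.49 Å long (bond order 0.78), B5-C6 is 2.07 Å long (0.26). Staying with those two bonds, 99% into that stretch the energy stands at 1.3 kcal/mol; B5-O3 is 1.39 Å long (bond order 0.97), B5-C6 is 2.75 Å long (0.02). The point at 99% of that stretch is not the path's end: its energy stands 12.0 kcal/mol above the minimum at the product end of the path. The step comes with a -10.7 kcal/mol reaction energy in electronic energy between the minima at the two ends of the path at B3LYP-D3(BJ)/def2-SVP in the gas phase.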